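A: The forecaster could see the structures, the bonds that change, the level and the medium, and it could see no number of the calculation. The step as drawn is `CC(C)(C)OC(=O)[C:3](=[CH2:7])[CH2:2][S@@:9](C)=[O:6]>>CC(C)(C)OC(=O)[C:3]([CH2:7][O:6][S:9]C)=[CH2:2]`.

B: Name it, then walk me through the atoms.

A: As drawn, from left to right, this step is a [2,3]-sigmatropic rearrangement of an allylic sulfoxide or selenoxide (the Mislow-Evans type).

B: And the atoms?

A: S9 sits on the methylene carbon C2 and carries O6 and a methyl group. C2 is joined to C3, C3 bears the ester group, and C3 is double-bonded to the methylene end C7. On the right-hand side, C7 carries O6, O6 is joined to S9, and C2 is now the methylene end.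

B: So which bonds are involved?

A: C7-O6 forms and C2-S9 breaks. C3-C2 rises to a double bond, C7-C3 drops to a single bond, and S9-O6 drops to a single bond. At the transition state the reacting atoms C2, S9, O6, C7 and C3 form a ring of five atoms.

B: What did the forecaster build on that?

A: The forecaster reasoned that both bond changes would occur in one event. It thought the sulfur's oxygen would simply reach across to C7.

B: And the height of the barrier?

A: The forecaster inferred its figure for the barrier from the compact cyclic array of atoms.

B: Which distances did it commit to?

A: The forecaster expected C2-S9 to be stretched beyond a normal carbon-sulfur single bond. It expected C7-O6 to be fairly well developed as a new bond.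

B: And the overall look of the transition state?

A: The forecaster concluded that the two bond changes would be roughly balanced, so the transition state should be central.

B: Then let us turn to the calculation. How high is the climb?

A: Take the convention first: what follows is electronic energy at ωB97X-D/def2-TZVP on geometries from B3LYP-D3(BJ)/def2-SVP in the gas phase, with each barrier counted from the reactant at its lowest located minimum, wherever nothing else is named. The step as drawn carries a 5.1 kcal/mol reaction energy at ωB97X-D/def2-TZVP//B3LYP-D3(BJ)/def2-SVP in the gas phase, in electronic energy, between the reactant and the product, each at its lowest located minimum. The climb comes out as a barrier of 26.7 kcal/mol at ωB97X-D/def2-TZVP//B3LYP-D3(BJ)/def2-SVP in the gas phase, in electronic energy, above the reactant at its lowest located minimum. The blind forecast of 23.0 kcal/mol for the barrier in electronic energy above the reactant at its lowest located minimum at ωB97X-D/def2-TZVP//B3LYP-D3(BJ)/def2-SVP in the gas phase proved 3.7 kcal/mol too low.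

B: What does the path look like?

A: The path runs in one stage. The saddle point carries a single imaginary frequency of 289i cm-1.

B: Which motion makes up that mode?

A: C7-O6 makes up 67% of the stretching of the two forming and breaking bonds in the imaginary mode, and C2-S9 makes up 33% of the stretching of the two forming and breaking bonds in the imaginary mode.

B: Now the carbon-sulfur bond. What are its lengths?

A: The calculation has C2-S9 measuring 1.87 Å at the reactant end of the path and C2-S9 measuring 2.38 Å at the transition state. For this bond, the forecast of 2.35 Å for C2-S9 proved 0.03 Å too short, which counts as a hit.

B: And the carbon-oxygen bond?

A: The optimised structures have C7-O6 measuring 1.43 Å at the product end of the path and C7-O6 measuring 2.01 Å at the transition state. The forecast of 2.05 Å for C7-O6 proved 0.04 Å too long, which counts as a hit.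

B: Lengths are one measure. What else can we look at?

A: The electrons. Here by bond order is meant the Wiberg bond order in the IAO basis, by charge the IAO charge, at B3LYP-D3(BJ)/def2-SVP. The saddle point has a bond order of 0.39 for C7-O6 at the transition state and a bond order of 0.43 for C2-S9. The rest of the ring has a bond order of 1.38 for C3-C2, a bond order of 1.42 for C7-C3 and a bond order of 1.15 for S9-O6.

B: What about the charges on the sulfur and its oxygen?

A: The sulfur has S9 with a charge of 1.05 e at the reactant end of the path and S9 with a charge of 0.70 e at the transition state. Its oxygen has O6 with a charge of -0.88 e at the reactant end of the path and O6 with a charge of -0.68 e at the transition state.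

B: How far has each of the two main bonds come?

A: C7-O6 has made 40% of its change in bond order, and C2-S9 has made 49% of its change in bond order. On average the two forming and breaking bonds stand at 45% of their change in bond order.

B: And the look of the saddle point?

A: On that question, the blind forecast that the transition state would be central holds: this is a central transition state.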